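The reactant `C/[C:4](N)=[C:5](\C)C[C:9]#[N:6]` is an open chain. C4 and C5 are joined by a double bond. C4 bears a methyl group and an amino group. C5 bears a methyl group and a methylene group, and that methylene carries the cyano group, whose carbon is C9 and whose nitrogen is N6. Only one carbon atom therefore separates C5 from C9.

The product `C[C:4]1(N)[N:6]=[C:9]2C[C:5]21C` is bicyclic. C5-C9 forms, and with the methylene carbon it closes a ring of three atoms. C4-N6 forms, and with C4, C5, C9 and N6 as corners it closes a ring of four atoms. The two rings share the C5-C9 edge. C4-C5 drops to a single bond, and the triple bond C9-N6 is drawn as a double bond in the product. The amino group and both methyl groups stay where they were. The four reacting atoms make up a ring of four atoms at the transition state.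

Several things are open. How long are the two new bonds at points along the way, and what does each point cost? Where on the path does the transition state lie? Which of the two new bonds has come further there? Does the path hold one stage or several? How high is the barrier?

Two conventions come in ahead of the numbers. For the energies, what follows is electronic energy at B3LYP-D3(BJ)/def2-SVP in the gas phase wherever nothing else is named, with each barrier counted from the minimum at the reactant end of the path. For the bonds, by bond order is meant the Wiberg bond order in the IAO basis.

The place to look is the pair of contacts across the four-membered ring, one between the two carbon atoms and one between carbon and nitrogen. The calculation finds that 28% into the stretch of the path in which the bonds change, the electronic energy at B3LYP-D3(BJ)/def2-SVP in the gas phase stands at 76.9 kcal/mol above the minimum at the reactant end of the path; C5-C9 is 1.79 Å long (bond order 0.28), C4-N6 is 2.38 Å long (0.04).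

What to look at next is the same pair of distances at the top of the energy profile, and the place of that top on the path. According to the calculation, the transition state comes at 64% of the stretch of the path in which the bonds change. At that very point, 64% into the stretch of the path in which the bonds change, the electronic energy at B3LYP-D3(BJ)/def2-SVP in the gas phase stands at 99.0 kcal/mol above the minimum at the reactant end of the path; C5-C9 is 1.55 Å long (bond order 0.75), C4-N6 is 2.04 Å long (0.36).

How is such a position to be judged? By the calculation, judged by how far the bond changes have come, the transition state is late.

Which of the two new bonds has come further at the saddle point? The calculation says that at the transition state, C5-C9 is further along than C4-N6.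

Where does each new bond pass the middle of its own change? In the calculation, C5-C9 reaches half of its change at 42% of the stretch of the path in which the bonds change, and C4-N6 reaches half of its change at 69% of that stretch.

Is there a resting place between the two ring closures? The calculation finds that the path runs in one stage.

There remains the height of the climb. On the geometries of the path itself the calculation gives a barrier of 99.0 kcal/mol in electronic energy above the minimum at the reactant end of the path at B3LYP-D3(BJ)/def2-SVP in the gas phase. A second look at the same geometries gives a barrier of 99.4 kcal/mol in electronic energy above the minimum at the reactant end of the path at ωB97M-V/def2-TZVP//B3LYP-D3(BJ)/def2-SVP in the gas phase.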